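Which atoms get joined in this reaction, and what sits on them? Good question; start from the drawing, with the groups on the reacting atoms: `C[C:6](C)=[S+:3][O-:1].O=C/[CH:4]=[CH:8]/c1ccco1>>C[C:6]1(C)[S:3][O:1][C@@H:4](C=O)[C@@H:8]1c1ccco1`. As drawn, from left to right, this step is a 1,3-dipolar cycloaddition of a sulfine (a thiocarbonyl oxide) to an alkene. On the left, the sulfine is a chain of three atoms, C6, S3 and O1. C6 carries two methyl groups and no hydrogen. S3 is double-bonded to C6 and bears a formal positive charge, and O1 is singly bonded to S3 and bears a formal negative charge. The alkene has its double bond between C4 and C8. C4 carries a hydrogen and a formyl group. C8 carries a hydrogen and a furan ring, attached through the ring carbon next to the ring oxygen. On the right stands one uncharged molecule, a five-membered ring made of C6, S3, O1, C4 and C8. Two bonds are new: C6-C8 forms and O1-C4 forms. No drawn bond is gone entirely. C6-S3 drops to a single bond, and C8-C4 drops to a single bond. In the product, C4 and C8 are stereocentres. Both levels are run on one set of geometries, from B3LYP-D3(BJ)/def2-SVP; by reaction energy is meant the difference between the separate, relaxed molecules of the two sides; electronic energies in the gas phase are used throughout. From B3LYP-D3(BJ)/def2-SVP to B3LYP-D3(BJ)/def2-TZVP this step's reaction energy goes from -27.1 kcal/mol to -9.5 kcal/mol; the shift is +17.6 kcal/mol. For this class (512 counted steps), the median shift is +18.3 kcal/mol and eight of ten fall between +17.3 kcal/mol and +19.8 kcal/mol; this step is among those counted and lies inside that span. With a further step of this class in hand, the reaction energy at B3LYP-D3(BJ)/def2-TZVP is estimated as the one at B3LYP-D3(BJ)/def2-SVP plus 18.3 kcal/mol, allowing 1.5 kcal/mol, that span's farthest reach from its median; that margin is on the change of level alone. This step by the rule: -27.1 kcal/mol plus 18.3 kcal/mol comes to -8.8 kcal/mol; at B3LYP-D3(BJ)/def2-TZVP the calculation gives -9.5 kcal/mol; the two values lie 0.7 kcal/mol apart, inside the margin. On the same geometries the more reliable ωB97M-V/def2-TZVP gives this step a reaction energy of -23.7 kcal/mol.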